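`[CH2:5]=[S+:4][O-:7].C[C:1](C)=[CH:3]C=O>>C[C:1]1(C)[CH2:5][S:4][O:7][C@@H:3]1C=O`

`[CH2:5]=[S+:4][O-:7].C[C:1](C)=[CH:3]c1cccnc1>>C[C:1]1(C)[CH2:5][S:4][O:7][C@@H:3]1c1cccnc1`

Each of the two reactions drawn here, read from left to right, is a 1,3-dipolar cycloaddition of a sulfine (a thiocarbonyl oxide) to an alkene.

One group separates the two drawings: C3 of the alkene carries a formyl group in the formyl member and a 3-pyridyl group in the 3-pyridyl member. This group stands directly on C3, a reacting atom at which a new bond forms. In the 3-pyridyl member, one ring carbon lies between the ring nitrogen and the ring carbon bonded to C3. The rest of the alkene is common to both members: C1, doubly bonded to C3, bears two methyl groups, and C3 bears one hydrogen. The sulfine is also common to both: its methylene carbon C5 is doubly bonded to S4, which has a positive formal charge and is joined to O7, which has a negative formal charge. Two bonds form, C5-C1 and O7-C3. C5-S4 drops to a single bond, and C1-C3 drops to a single bond; no bond is drawn as breaking. Each product contains a ring of five atoms, running C1, C5, S4, O7, C3, with an uncharged sulfur. The two methyl groups remain on C1, and the formyl or 3-pyridyl group remains on C3, drawn as a stereocentre.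

For either member a barrier is the height above the separated molecules; each structure is optimised at B3LYP-D3(BJ)/def2-SVP, and the harmonic frequencies are computed on it at the same level; the level B3LYP-D3(BJ)/def2-SVP and the gas phase apply to every barrier here; gaps of 1.0 kcal/mol or less are left uncalled; for the free energies every molecule counts as an ideal gas at 1 atm and 298.15 K; from two separated molecules a barrier in free energy also counts the free motion that is lost when the two move as one at the saddle point, which the electronic energy leaves out. In electronic energy the calculation gives 9.6 kcal/mol for the formyl member and 10.8 kcal/mol for the 3-pyridyl member; between the two lies a gap of 1.2 kcal/mol, the formyl member being the lower. The formyl member's barrier stands at 24.8 kcal/mol and the 3-pyridyl member's at 25.0 kcal/mol in free energy; with 0.2 kcal/mol between the two, the barriers are too close to call. Between electronic energy and free energy the two barriers move by +15.2 kcal/mol (the formyl member) and +14.2 kcal/mol (the 3-pyridyl member); taken as the 3-pyridyl member's barrier less the formyl member's, the gap is +1.2 kcal/mol in electronic energy and +0.2 kcal/mol in free energy, a move of 1.0 kcal/mol. Among 436 counted pairs that 356 reactions of the class form, the median size of a barrier's move is 14.8 kcal/mol, that of a gap's move 0.4 kcal/mol; 0.8 kcal/mol or less is the move of eight gaps in ten; counted over the 297 pairs whose gap is called in electronic energy: the same order in free energy in 245, the other order in none, too close to call in 52; the count takes in this pair too. Turning to a further pair of the class, the gap in free energy is usually found within 0.8 kcal/mol of the gap in electronic energy; a single barrier is another matter: its median move, 14.8 kcal/mol, is at least twice the gap's, 0.4 kcal/mol; these numbers are on the change of the kind of energy alone, not on how true the harmonic treatment is. With 1.0 kcal/mol, the move of this pair's gap lies beyond the allowance of 0.8 kcal/mol; the order of the two is called in electronic energy and too close to call in free energy.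

How often such an estimate holds was counted on some computed cases of the class; for further cases it may hold less often.

The def2-SVP basis is too small for the bonds of oxidised sulfur. On the same geometries the more reliable ωB97M-V/def2-TZVP gives electronic barriers of 21.2 kcal/mol for the formyl member and 23.0 kcal/mol for the 3-pyridyl member.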